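Notes on one saddle point, and on how many numbers can be called its barrier. The step: `Cl[c:1]1o[cH:9][cH:7][cH:5]1.FC(F)C[CH:8]=[O:4]>>FC(F)C[C@H:8]1[C@@H:9]2O[C@@:1](Cl)([CH:5]=[CH:7]2)[O:4]1`. Chlorine sits on C1, which is also bonded to the oxygen of the five-membered ring. C9 is bonded to that same ring oxygen and carries a hydrogen. One end of the ring's carbon chain therefore holds the chlorine and the other end a hydrogen. In the other partner, C8 is the carbonyl carbon: it carries a hydrogen, is double-bonded to O4 and has a methylene group next to it, and the two fluorines sit on the carbon beyond that methylene. The step drawn here, read from left to right, is a hetero-Diels-Alder reaction of a diene with a heterodienophile.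

Two bonds form: C9-C8 and C1-O4. C8-O4 drops to a single bond, C9-C7 and C5-C1 drop to single bonds, and C7-C5 rises to a double bond. The product has a new six-membered ring through C1, C5, C7, C9, C8 and O4, with the old ring oxygen as a bridge between C1 and C9 and the chlorine still on C1. The saddle point on this path is the endo one.

Open questions. How high is that saddle point above the start? What happens to the number when the level of theory changes and the structures stay put? Where does the path end?

A convention to fix now: unless something else is named, an energy here is an electronic energy at ωB97M-V/def2-TZVP on geometries from B3LYP-D3(BJ)/def2-SVP in the gas phase and a barrier is counted from the separated molecules. The climb itself comes out as a barrier of 23.3 kcal/mol at ωB97M-V/def2-TZVP//B3LYP-D3(BJ)/def2-SVP in the gas phase, in electronic energy, above the separated molecules.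

Now the structures stay and the level changes. Keeping the structures of the saddle point and of the minima on both sides as B3LYP-D3(BJ)/def2-SVP gave them, the barrier in electronic energy above the separated molecules in the gas phase is 20.5 kcal/mol at B3LYP-D3(BJ)/def2-SVP, 19.6 kcal/mol at B3LYP-D3(BJ)/6-31G(d), 23.0 kcal/mol at M06-2X/6-311+G(d,p), 22.6 kcal/mol at ωB97X-D/def2-SVP and 23.3 kcal/mol at ωB97M-V/def2-TZVP.

Next, one shift at a time, each taken against the level that produced the geometries. To begin with, from B3LYP-D3(BJ)/def2-SVP to B3LYP-D3(BJ)/6-31G(d)//B3LYP-D3(BJ)/def2-SVP the barrier, counted from the separated molecules, moves by 0.9 kcal/mol: the two values count as about the same; both barriers are in electronic energy in the gas phase. Then, from B3LYP-D3(BJ)/def2-SVP to M06-2X/6-311+G(d,p)//B3LYP-D3(BJ)/def2-SVP the barrier, counted from the separated molecules, rises by 2.5 kcal/mol; both barriers are in electronic energy in the gas phase. And for the remaining pairing, from B3LYP-D3(BJ)/def2-SVP to ωB97X-D/def2-SVP//B3LYP-D3(BJ)/def2-SVP the barrier, counted from the separated molecules, rises by 2.1 kcal/mol; both barriers are in electronic energy in the gas phase.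

Last question, where the step leads. The path ends with a 9.9 kcal/mol reaction energy at B3LYP-D3(BJ)/def2-SVP in the gas phase, in electronic energy, between the minima at the two ends of the path. The same path has a 3.7 kcal/mol reaction energy at ωB97M-V/def2-TZVP//B3LYP-D3(BJ)/def2-SVP in the gas phase, in electronic energy, between the minima at the two ends of the path.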